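`c1coc(/[CH:1]=[CH:6]/[CH:5]=[CH2:8])c1.C=CC(=O)[CH:3]=[CH2:2]`

We start with the ring of six reacting atoms at the saddle point, C1, C6, C5, C8, C3 and C2, and with the step as we have it on the board: `c1coc(/[CH:1]=[CH:6]/[CH:5]=[CH2:8])c1.C=CC(=O)[CH:3]=[CH2:2]>>C=CC(=O)[C@H:3]1[CH2:8][CH:5]=[CH:6][C@@H:1](c2ccco2)[CH2:2]1`. Let us read the drawing slowly. On the left, C1 carries the furan ring and stands at one end of the chain C1, C6, C5, C8, with double bonds at C1-C6 and C5-C8. In the partner, C3 carries the carbonyl group and is double-bonded to C2. On the right, C8 is bonded to C3, and C1 is bonded to C2. So two bonds form, C8-C3 and C1-C2. C6-C1, C8-C5 and C3-C2 each drop to a single bond, and C5-C6 rises to a double bond.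

As drawn, from left to right, this step is a Diels-Alder reaction.

The saddle point in the calculation is endo and s-cis, with the oxygen of the carbonyl group on C3 on the same side of its bond to C3 as the double bond C3-C2. The saddle point and the minima on both sides are optimised at B3LYP-D3(BJ)/def2-SVP, and every other level we discuss is a single point on those structures. Three questions stand open on the board. How high is the barrier at the level of the structures? What does each other level give for the barrier and for the reaction energy? And how far does each of those barriers lie from the first one?

The level is B3LYP-D3(BJ)/def2-SVP in the gas phase, the energies are given in electronic energy and a barrier is counted from the separated molecules, unless something else is named. For the step on the board, the calculation finds a barrier of 11.0 kcal/mol in electronic energy above the separated molecules at B3LYP-D3(BJ)/def2-SVP in the gas phase. Between the two sides of the step we have a reaction energy that comes to -37.8 kcal/mol in electronic energy between the separate, relaxed molecules of the two sides at B3LYP-D3(BJ)/def2-SVP in the gas phase.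

Now we change the basis set and leave everything else as it stands. The single point on our structures yields a barrier of 14.5 kcal/mol in electronic energy above the separated molecules at B3LYP-D3(BJ)/def2-TZVP//B3LYP-D3(BJ)/def2-SVP in the gas phase. For the two sides we write down a reaction energy that comes to -29.4 kcal/mol in electronic energy between the separate, relaxed molecules of the two sides at B3LYP-D3(BJ)/def2-TZVP//B3LYP-D3(BJ)/def2-SVP in the gas phase. Set against B3LYP-D3(BJ)/def2-SVP, B3LYP-D3(BJ)/def2-TZVP//B3LYP-D3(BJ)/def2-SVP raises the barrier, counted from the separated molecules, by 3.5 kcal/mol; both barriers are in electronic energy in the gas phase.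

Two levels remain, each with another functional on that basis set, and we take them one after the other. The next single point yields a barrier of 16.1 kcal/mol in electronic energy above the separated molecules at ωB97M-V/def2-TZVP//B3LYP-D3(BJ)/def2-SVP in the gas phase. Beside it on the board goes a reaction energy that comes to -41.1 kcal/mol in electronic energy between the separate, relaxed molecules of the two sides at ωB97M-V/def2-TZVP//B3LYP-D3(BJ)/def2-SVP in the gas phase. Set against B3LYP-D3(BJ)/def2-SVP, ωB97M-V/def2-TZVP//B3LYP-D3(BJ)/def2-SVP raises the barrier, counted from the separated molecules, by 5.1 kcal/mol; both barriers are in electronic energy in the gas phase.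

The remaining single point brings us to a barrier of 17.6 kcal/mol in electronic energy above the separated molecules at ωB97X-D/def2-TZVP//B3LYP-D3(BJ)/def2-SVP in the gas phase. For the two sides we note a reaction energy that comes to -39.3 kcal/mol in electronic energy between the separate, relaxed molecules of the two sides at ωB97X-D/def2-TZVP//B3LYP-D3(BJ)/def2-SVP in the gas phase. Set against B3LYP-D3(BJ)/def2-SVP, ωB97X-D/def2-TZVP//B3LYP-D3(BJ)/def2-SVP raises the barrier, counted from the separated molecules, by 6.6 kcal/mol; both barriers are in electronic energy in the gas phase.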